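`C[CH2:9][OH:8].COC[N:6]=[C:3](C)C>>C[CH:9]=[O:8].COC[NH:6][CH:3](C)C`

`C[CH2:9][OH:8].CC[N:6]=[C:3](C)C>>C[CH:9]=[O:8].CC[NH:6][CH:3](C)C`

The two reactions shown share their class: either one, taken from left to right as drawn, is an uncatalysed transfer of two hydrogens from an alcohol to an imine.

The methoxymethyl member and the ethyl member differ at one place, the group on N6: the methylene carbon attached to that nitrogen bears a methoxy group in the methoxymethyl member and a methyl group in the ethyl member. On the left-hand side of each reaction stand ethanol and an imine, with N6 double-bonded to C3 and two methyl groups on C3. On the right-hand side of each stand acetaldehyde and a secondary amine, with the former H8 on N6 and the former H9 on C3. Two bonds form, H9-C3 and H8-N6. Two bonds break, H9-C9 and O8-H8. C3-N6 drops to a single bond, and C9-O8 rises to a double bond. The changed group stands directly on N6, one of the atoms whose bonds change, on both sides of each reaction. Its methylene carbon is next to N6 and one atom away from C3. The methoxy oxygen of the methoxymethyl member and the end carbon of the ethyl member each lie two bonds from N6.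

Structures are not part of the comparison: reactants and products are those optimised at B3LYP-D3(BJ)/def2-SVP for both levels; what is compared throughout is the electronic reaction energy in the gas phase; lower means further towards the negative; at 1.0 kcal/mol or less apart, two reaction energies are too close to call; for both members the reaction energy is taken between the separate, relaxed molecules of the two sides, right-hand side less left-hand side.

The reaction energies at B3LYP-D3(BJ)/def2-SVP are -8.0 kcal/mol (the methoxymethyl member) and -5.2 kcal/mol (the ethyl member); the methoxymethyl member's reaction energy is the lower of the two, by 2.8 kcal/mol.

At ωB97M-V/def2-TZVP the reaction energy of the methoxymethyl member is -5.7 kcal/mol and that of the ethyl member -4.1 kcal/mol; the two differ by 1.6 kcal/mol, with the methoxymethyl member the lower.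

Run the ethyl member's reaction forwards and the methoxymethyl member's backwards, on paper: the energy of that exchange is the ethyl member's reaction energy less the methoxymethyl member's.

The step from B3LYP-D3(BJ)/def2-SVP to ωB97M-V/def2-TZVP changes the reaction energy of the methoxymethyl member by +2.3 kcal/mol and that of the ethyl member by +1.1 kcal/mol; the difference was +2.8 kcal/mol and becomes +1.6 kcal/mol: a change of 1.2 kcal/mol.

For this class the count runs over 166 pairs, which draw on 154 reactions: by size, reaction energies shift by 1.7 kcal/mol in the median and differences change by 0.7 kcal/mol; eight in ten differences change by no more than 1.3 kcal/mol; of 111 pairs with a lower member at B3LYP-D3(BJ)/def2-SVP, that member is still the lower at ωB97M-V/def2-TZVP in 106, the other one in none, and the call is too close in 5; that count includes this pair.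

If a further pair from the class is to be judged, take the difference at ωB97M-V/def2-TZVP to be its value at B3LYP-D3(BJ)/def2-SVP: within 1.3 kcal/mol of that value eight times out of ten; the lower member stays the lower in 106 of 111 pairs that can be ranked; single reaction energies are shifted at least twice as much, 1.7 kcal/mol against 0.7 kcal/mol in the median; the 1.3 kcal/mol reflects how the differences scatter, not how accurate either level is.

Carried over unchanged, this pair's difference would be off by 1.2 kcal/mol, within the 1.3 kcal/mol allowed; at B3LYP-D3(BJ)/def2-SVP as at ωB97M-V/def2-TZVP, the lower reaction energy belongs to the methoxymethyl member.

How often such an estimate holds was counted on some computed cases of the class; for further cases it may hold less often.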